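Let us begin with what the forecaster could see, and what not. It saw the two drawn structures, the list of bonds that change, and the question asked. It saw no energy, no length, no bond order. You are in the same position for the next minute, so look at the reaction with me: `[H]/N=C(\C)[C:9](=[O:2])[C:8](C)([OH:4])[CH3:1]>>[H]/N=C(\C)[C:9]([OH:2])([CH3:1])[C:8](C)=[O:4]`.

What can you read off the drawing? The reactant `[H]/N=C(\C)[C:9](=[O:2])[C:8](C)([CH3:1])[OH:4]` carries a hydroxyl group on C8 and a carbonyl group at C9, and these two carbons are neighbours. The methyl carbon C1 sits on C8. In the product `[H]/N=C(\C)[C:9]([CH3:1])([OH:2])[C:8](C)=[O:4]` that methyl group stands on C9. So C8-C1 breaks and C1-C9 forms. The hydrogen H4 changes oxygen as well: O4-H4 breaks and O2-H4 forms. At the end C8 is the carbonyl carbon and C9 bears the hydroxyl group. The imine group stays on C9 throughout.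

Now the reasoning from the structures alone. The forecaster reasoned that the two sides are almost alike, one hydroxy ketone turning into another. From that likeness it expected a central transition state, with the methyl group bridging midway between its two carbons. Each partial bond to the bridging methyl should then be stretched in like measure. The forecaster thought that the hydrogen would cross at small cost, and it expected O4-H4 to be somewhat elongated at the saddle point. For the barrier, the forecaster argued that a strong carbon-carbon bond must be broken in a neutral molecule with only partial repayment from the new one. It expected the coupled shift of the hydrogen to help somewhat, and the climb should still be a costly one.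

Where does the methyl group stand at the optimised saddle point? The leaving bond starts with C8-C1 at 1.54 Å at the reactant end of the path, and the saddle point has C8-C1 at 2.11 Å at the transition state. On this distance, the forecast of 2.05 Å for C8-C1 came out 0.06 Å too short, which counts as a hit. The arriving bond shows C1-C9 at 1.93 Å.

And the hydrogen? You find O4-H4 at 0.97 Å at the reactant end of the path, and then O4-H4 at 1.05 Å at the transition state. The forecast of 1.15 Å for O4-H4 came out 0.10 Å too long, which counts as a hit. On the other side the calculation has O2-H4 at 1.57 Å.

How high is the climb? A convention comes in here: barriers are counted from the minimum at the reactant end of the path; unless something else is named they are given in electronic energy, in the gas phase, at ωB97M-V/def2-TZVP//B3LYP-D3(BJ)/def2-SVP. Three levels were applied to one set of geometries: on the geometries optimised at B3LYP-D3(BJ)/def2-SVP, the saddle point's and those of the minima on both sides, the barrier in electronic energy above the minimum at the reactant end of the path in the gas phase comes to 41.8 kcal/mol at B3LYP-D3(BJ)/def2-SVP, 43.6 kcal/mol at M06-2X/def2-TZVP and 43.7 kcal/mol at ωB97M-V/def2-TZVP. As for the height, the blind forecast of 38.0 kcal/mol for the barrier in electronic energy above the minimum at the reactant end of the path at ωB97M-V/def2-TZVP//B3LYP-D3(BJ)/def2-SVP in the gas phase came out 5.7 kcal/mol too low.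

How far have the bonds come at the top? A word on the measure: the charges are IAO charges and the bond orders are of Wiberg's kind, in the IAO basis, at B3LYP-D3(BJ)/def2-SVP. For the methyl group, C8-C1 has made 66% of its change in bond order at the transition state, and C1-C9 has made 47% of its change in bond order. For the hydrogen, O4-H4 has made 23% of its change in bond order, and O2-H4 has made 21% of its change in bond order. Over the whole set, on average the four forming and breaking bonds stand at 39% of their change in bond order. That brings you to the place of the saddle point on the path: the blind forecast that the transition state would be central does not hold: the saddle point is early.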